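`O=c1o[cH:1][cH:7][cH:2][c:5]1F.C1CC1[C:8]#[CH:9]>>O=C1O[C@@H:1]2[CH:7]=[CH:2][C@@:5]1(F)[CH:9]=[C:8]2C1CC1`

`O=c1o[cH:1][cH:7][cH:2][c:5]1C(F)(F)F.C1CC1[C:8]#[CH:9]>>O=C1O[C@H:1]2[CH:7]=[CH:2][C@:5]1(C(F)(F)F)[CH:9]=[C:8]2C1CC1`

The two reactions shown share their class: either one, taken from left to right as drawn, is a Diels-Alder reaction of a 2-pyrone with an alkyne.

Same in both members: the alkyne `[CH:9]#[C:8]C1CC1`, with the triple bond C9-C8, a hydrogen on C9 and a cyclopropyl group on C8. Same too: the pyrone ring, which runs ring oxygen, carbonyl carbon, C5, C2, C7, C1 and back to the ring oxygen, drawn with double bonds at C5-C2 and C7-C1.

Left-hand side, each member: pyrone plus alkyne, two separate molecules. Right-hand side, each member: one bicyclic molecule with C1 and C5 as bridgeheads. Three bridges link them: C7 and C2; C8 and C9; the ring oxygen and the carbonyl carbon.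

New on the right, for both members: C5-C9 and C1-C8, two bonds between the partners, and with them a new carbon ring through C1, C7, C2, C5, C9 and C8. No bonded pair of atoms on the left comes apart on the right. What goes is multiple bonding: C7-C1 and C5-C2 drop to single bonds, C9-C8 drops from a triple to a double bond, and C2-C7 rises to a double bond.

The one change between members is the group on C5: a fluorine atom in the fluoro member, a trifluoromethyl group, attached through its carbon, in the trifluoromethyl member. On the left it sits on C5, next to the carbonyl carbon and across the ring from C1. On the right it sits on the bridgehead C5, directly on an atom with a new bond, C5-C9.

Right-hand side less left-hand side, taken between the separate, relaxed molecules of the two sides: that is either member's reaction energy; the same structures, those optimised in the gas phase, are used in both media; which member has the lower, that is the more negative, reaction energy is said only for differences above 1.0 kcal/mol; the level B3LYP-D3(BJ)/def2-SVP and electronic energy are common to the four reaction energies.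

The reaction energies in the gas phase are -37.9 kcal/mol (the fluoro member) and -37.8 kcal/mol (the trifluoromethyl member); with a difference of 0.1 kcal/mol no lower member is named.

The fluoro member's reaction energy in a conductor-like polarizable continuum model of acetonitrile amounts to -36.6 kcal/mol, the trifluoromethyl member's to -35.1 kcal/mol: a difference of 1.5 kcal/mol, and the fluoro member lies lower.

Subtracting the fluoro member's reaction energy from the trifluoromethyl member's gives the energy of a formal exchange: the trifluoromethyl member's reaction forwards, the fluoro member's backwards.

Between the gas phase and the conductor-like model of acetonitrile the shifts in reaction energy are +1.3 kcal/mol for the fluoro member, +2.7 kcal/mol for the trifluoromethyl member; the difference was +0.1 kcal/mol and becomes +1.5 kcal/mol: a change of 1.4 kcal/mol.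

For 533 pairs from 315 reactions of the class, a pair's difference changes by a median of 0.5 kcal/mol, against 2.0 kcal/mol for a reaction energy alone, both as sizes; in eight pairs out of ten the change is 0.9 kcal/mol or less; ranking is possible in the gas phase for 414 pairs: in the conductor-like model of acetonitrile the ranking comes out the same in 383, opposite in none, too close to call in 31; this pair was itself counted.

In the case of one more pair from this class, the difference in the conductor-like model of acetonitrile can be put equal to the one in the gas phase, a rule that is off by 0.9 kcal/mol or less eight times out of ten; the ranking is kept in 383 of 414 ranked pairs; the 0.5 kcal/mol of a difference compares with 2.0 kcal/mol for a reaction energy on its own: at least double; agreement between the two settings is counted; the accuracy of the continuum model is a separate matter.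

This pair: a change of 1.4 kcal/mol in the difference, outside the 0.9 kcal/mol that covers eight pairs in ten; in the gas phase no lower member can be named, while in the conductor-like model of acetonitrile the fluoro member lies lower.

How often such an estimate holds was counted on some computed cases of the class; for further cases it may hold less often.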